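`C([CH:6]=[O:5])[CH2:7][CH2:2][OH:1]`

Six atoms carry every change in this step, and at the saddle point they close into a ring: O1, C2, C7, C6, O5 and H1. What has to happen among them? The reactant `O=CCCCO` is an open chain with an aldehyde group at one end and a hydroxyl group at the other. In labels the step reads `C([CH:6]=[O:5])[CH2:7][CH2:2][OH:1]>>[O:1]=[CH2:2].C1[CH:6]([OH:5])[CH2:7]1`.

Take the bonds one by one. C2-C7 breaks, and O1-H1 breaks as well. C7-C6 forms, which closes the three-membered carbon ring of `[OH:5][CH:6]1C[CH2:7]1`. O5-H1 forms, so the former aldehyde oxygen becomes a hydroxyl oxygen. C2-O1 rises to a double bond and leaves as `C=O`, while C6-O5 drops to a single bond.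

What must be known before any height is quoted? The convention: unless something else is named, an energy here is an electronic energy at B3LYP-D3(BJ)/def2-SVP in the gas phase, and a barrier is counted from the minimum at the reactant end of the path. The saddle point and the minima on both sides of it were optimised at B3LYP-D3(BJ)/def2-SVP, and each further level is a single point on those structures.

Two questions are then open. How does the barrier respond when the energy is taken at another level? And what are the barriers themselves?

The shifts come before the heights. For one of the two single-point levels, going from B3LYP-D3(BJ)/def2-SVP to M06-2X/def2-TZVP//B3LYP-D3(BJ)/def2-SVP, in electronic energy in the gas phase, moves the barrier, counted from the minimum at the reactant end of the path, by 0.8 kcal/mol, which counts as about the same. For the other, going from B3LYP-D3(BJ)/def2-SVP to ωB97M-V/def2-TZVP//B3LYP-D3(BJ)/def2-SVP, in electronic energy in the gas phase, raises the barrier, counted from the minimum at the reactant end of the path, by 1.9 kcal/mol.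

Now the heights, in the same order of levels. For this one saddle point, the barrier in electronic energy above the minimum at the reactant end of the path in the gas phase, always with the saddle point and the minima on both sides as optimised at B3LYP-D3(BJ)/def2-SVP, comes to 62.8 kcal/mol at B3LYP-D3(BJ)/def2-SVP, 61.9 kcal/mol at M06-2X/def2-TZVP and 64.6 kcal/mol at ωB97M-V/def2-TZVP.

What does the step cost between its end points? At the geometry's own level the calculation finds a reaction energy of 35.4 kcal/mol in electronic energy between the minima at the two ends of the path at B3LYP-D3(BJ)/def2-SVP in the gas phase. The next level yields a reaction energy of 31.4 kcal/mol in electronic energy between the minima at the two ends of the path at M06-2X/def2-TZVP//B3LYP-D3(BJ)/def2-SVP in the gas phase. With the remaining level comes a reaction energy of 33.2 kcal/mol in electronic energy between the minima at the two ends of the path at ωB97M-V/def2-TZVP//B3LYP-D3(BJ)/def2-SVP in the gas phase.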